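Which bonds change in the reaction `CCOC(=O)[C:8]#[N+:7][S-:9].COC(=O)[C:3]#[C:4]C(F)(F)F>>CCOC(=O)[c:8]1[n:7][s:9][c:4](C(F)(F)F)[c:3]1C(=O)OC`, and what does each reacting atom bear in the product?

In the first molecule, `CCOC(=O)[C:8]#[N+:7][S-:9]`, C8 carries an ethyl ester group through the carbonyl carbon of that ester, and a triple bond joins C8 to N7. N7 stands between C8 and S9 and holds a positive formal charge; S9 is the terminal atom and holds a negative formal charge. The second molecule, `COC(=O)[C:3]#[C:4]C(F)(F)F`, has a carbon-carbon triple bond, C3-C4. C3 carries a methyl ester group, and C4 carries a trifluoromethyl group. The step drawn here, read from left to right, is a 1,3-dipolar cycloaddition of a nitrile sulfide to an alkyne.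

The three atoms C8, N7 and S9 of the nitrile sulfide add across C3 and C4 of the alkyne. Two bonds form: C8-C3 and S9-C4. The pairing is the one drawn: the sulfur end meets the carbon bearing the trifluoromethyl group, and the carbon end of the nitrile sulfide meets the carbon bearing the methyl ester group. N7 forms no new bond and stays between C8 and S9. C8-N7 and C3-C4, each drawn as a triple bond in the reactants, are both ring bonds in the product. The product has a five-membered ring of three carbons, one nitrogen and one sulfur, and it carries no formal charge. In that ring C8 bears the ethyl ester group, C3 the methyl ester group and C4 the trifluoromethyl group, so the two ester groups stand on adjacent ring carbons.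

Geometries from B3LYP-D3(BJ)/def2-SVP; on them electronic energies in the gas phase, barriers from the complex of the two partners. From the separated molecules this step's barrier at B3LYP-D3(BJ)/def2-SVP reads -1.5 kcal/mol: the minus sign means that the saddle point lies below them; they first bind to a complex 8.9 kcal/mol below them, and from that complex the barriers here are counted. One caution: in a basis of this size each partner borrows the other's basis functions once the two are close, which lowers the complex and the transition state by a few kcal/mol against the separated molecules (basis-set superposition). This step's barrier reads 7.4 kcal/mol at B3LYP-D3(BJ)/def2-SVP and 7.7 kcal/mol at ωB97M-V/def2-TZVP, a move by +0.3 kcal/mol. The class's own record, 363 steps computed alike: a median move of +2.1 kcal/mol, eight of ten from +0.8 kcal/mol to +3.1 kcal/mol: this step lies under the lower end of that span. The barrier at B3LYP-D3(BJ)/def2-SVP with the class's median added came within 1.3 kcal/mol of the barrier at ωB97M-V/def2-TZVP in eight of ten or more of these steps: allow for as much on a next step of the class. For this step the sum did not come within the allowance: 9.5 kcal/mol, 1.8 kcal/mol from its barrier at ωB97M-V/def2-TZVP; without the median added the miss is 0.3 kcal/mol; this step is itself among the 363 steps counted.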